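Which groups sit on and next to the reacting atoms in `c1coc([C@H:10]2[C@H:9]3[CH:4]=[CH:8][C@H:3]([CH:2]=[CH:1]3)[CH2:6]2)c1>>[cH:8]1[cH:4][cH:9][cH:1][cH:2][cH:3]1.c1coc([CH:10]=[CH2:6])c1`? As drawn, from left to right, this step is a retro-Diels-Alder loss of an alkene from a bicyclooctadiene to an arene.

C10 carries a furan ring, bonded through the ring carbon beside oxygen, and one hydrogen. C6 is a methylene carbon with two hydrogens. C9 and C3 are the bridgeheads, each with one hydrogen. Three bridges span them: the alkenes C4-C8 and C2-C1, and the saturated bridge C10-C6, which holds the furan ring.

What are the molecules on each side? The left side is one molecule, the furan-substituted bicyclooctadiene `c1coc([C@@H]2C[C@H]3C=C[C@@H]2C=C3)c1`. The right side holds two: benzene, `c1ccccc1`, and the furan with a vinyl group, `C=Cc1ccco1`.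

Which bonds are gone? Two bonds break, C9-C10 and C3-C6, and both tie the saturated bridge to a bridgehead. C9-C10 has the furan-bearing carbon at one end, and C3-C6 has the methylene carbon.

Which bonds are new? No two atoms are joined on the product side that stood unbonded in the reactant. C6-C10 rises to a double bond, the vinyl group of the product, with the furan ring on C10 and C6 as its methylene end. C9, C4, C8, C3, C2 and C1 make up the benzene ring, where C9 and C3 are ring carbons with one hydrogen each.

The class is one in which one molecule becomes two; both reaction energies are differences between the separate, relaxed molecules of the two sides, product side less reactant side; a single level serves throughout, B3LYP-D3(BJ)/def2-SVP in the gas phase, for geometries and harmonic frequencies too; 298.15 K, every species an ideal gas at 1 atm. A correction of -15.2 kcal/mol leads from this step's reaction energy of -10.2 kcal/mol in electronic energy to -25.4 kcal/mol in free energy. One molecule ends as two, so vibration has turned into free motion: the entropy term alone comes to -12.9 kcal/mol; zero-point energy and thermal enthalpy make up the other -2.3 kcal/mol of the correction. Leaving the class aside and counting all 8,144 computed steps in which one molecule becomes two, none larger than 24 non-hydrogen atoms, the middle one of the corrections is -15.1 kcal/mol; four in five stay between -17.1 kcal/mol and -13.3 kcal/mol; so a step of no known class is estimated by its electronic reaction energy less 15.1 kcal/mol, with 2.0 kcal/mol as the margin. The margin is too narrow for some kinds of splitting, though, which take off about 18 kcal/mol. The 149 steps counted for this class have their median correction at -16.5 kcal/mol, and four in five of the corrections lie between -17.0 kcal/mol and -15.8 kcal/mol; this step's own correction lies over that range. For a further step of the class: take 16.5 kcal/mol off its electronic reaction energy to obtain the one in free energy; margin 0.7 kcal/mol, as far as that range reaches from the median; what the margin covers is the correction's spread, not the error of a reaction energy. On this step, by the count of molecules alone, -10.2 kcal/mol less 15.1 kcal/mol gives -25.3 kcal/mol, 0.1 kcal/mol from the computed -25.4 kcal/mol: inside the count's margin of 2.0 kcal/mol. By the class's median, -10.2 kcal/mol less 16.5 kcal/mol, the estimate for this step is -26.7 kcal/mol: a gap of 1.3 kcal/mol to the computed -25.4 kcal/mol, outside the class's margin of 0.7 kcal/mol; here the coarser rule comes nearer.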